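The ring of atoms in which the bonds change can be read straight from the reaction as drawn: `Clc1ccc([CH:7]=[N+:8]=[N-:6])cc1.CS[C:3]#[C:2]C>>CS[C:3]1=[C:2](C)[C@H:7](c2ccc(Cl)cc2)[N:8]=[N:6]1`. At the saddle point it holds C7, N8, N6, C3 and C2, five atoms in all. The step drawn here, read from left to right, is a 1,3-dipolar cycloaddition of a diazo compound to an alkyne.

Take the left side as I would take any two bottles on a shelf. In `[N-:6]=[N+:8]=[CH:7]c1ccc(Cl)cc1`, C7 carries one hydrogen and a para-chlorophenyl ring, N8 bears the formal plus charge, and N6, the end nitrogen, bears the formal minus charge. In `C[C:2]#[C:3]SC`, the triple bond has a methyl group on C2 and a methylsulfanyl group on C3.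

Two bonds form. C7-C2 joins the diazo carbon to the alkyne carbon with the methyl group, and N6-C3 joins the end nitrogen to the alkyne carbon with the sulfur. C7-N8 drops to a single bond. C2-C3, drawn triple in the alkyne, is drawn double in the product. What comes out is `CSC1=C(C)[C@H](c2ccc(Cl)cc2)N=N1`, a ring of five atoms with the two nitrogens doubly bonded to each other.

The saddle point and the minima on both sides were optimised at B3LYP-D3(BJ)/def2-SVP. Every other level in this account is a single point on those same structures.

That leaves two plain questions for anyone planning around this step. How high is the barrier to closing the ring? And how far apart do the figures lie from one level to another, with the structures left untouched?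

Here the level is B3LYP-D3(BJ)/def2-SVP in the gas phase, energies are told in electronic energy and a barrier is measured from the separated molecules, save where something else is named. The saddle point then carries a 12.5 kcal/mol barrier in electronic energy above the separated molecules at B3LYP-D3(BJ)/def2-SVP in the gas phase. For the step as a whole, the calculation gives a reaction energy that comes to -49.5 kcal/mol in electronic energy between the separate, relaxed molecules of the two sides at B3LYP-D3(BJ)/def2-SVP in the gas phase.

Three further levels remain, and I take them one by one.

To begin with, the saddle point carries a 15.5 kcal/mol barrier in electronic energy above the separated molecules at M06-2X/6-311+G(d,p)//B3LYP-D3(BJ)/def2-SVP in the gas phase. The two ends of the step are separated by a reaction energy that comes to -51.1 kcal/mol in electronic energy between the separate, relaxed molecules of the two sides at M06-2X/6-311+G(d,p)//B3LYP-D3(BJ)/def2-SVP in the gas phase. From B3LYP-D3(BJ)/def2-SVP to M06-2X/6-311+G(d,p)//B3LYP-D3(BJ)/def2-SVP the barrier, counted from the separated molecules, rises by 3.0 kcal/mol; both barriers are in electronic energy in the gas phase.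

Next, the figure for the saddle point is a 13.7 kcal/mol barrier in electronic energy above the separated molecules at PBE0-D3(BJ)/def2-TZVP//B3LYP-D3(BJ)/def2-SVP in the gas phase. The figure for the two ends is a reaction energy that comes to -54.0 kcal/mol in electronic energy between the separate, relaxed molecules of the two sides at PBE0-D3(BJ)/def2-TZVP//B3LYP-D3(BJ)/def2-SVP in the gas phase. From B3LYP-D3(BJ)/def2-SVP to PBE0-D3(BJ)/def2-TZVP//B3LYP-D3(BJ)/def2-SVP the barrier, counted from the separated molecules, rises by 1.2 kcal/mol; both barriers are in electronic energy in the gas phase.

Finally, the saddle point carries an 18.5 kcal/mol barrier in electronic energy above the separated molecules at ωB97X-D/def2-TZVP//B3LYP-D3(BJ)/def2-SVP in the gas phase. The whole step comes out with a reaction energy that comes to -50.4 kcal/mol in electronic energy between the separate, relaxed molecules of the two sides at ωB97X-D/def2-TZVP//B3LYP-D3(BJ)/def2-SVP in the gas phase. From B3LYP-D3(BJ)/def2-SVP to ωB97X-D/def2-TZVP//B3LYP-D3(BJ)/def2-SVP the barrier, counted from the separated molecules, rises by 6.0 kcal/mol; both barriers are in electronic energy in the gas phase.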